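Bonds to make and break, labels from `[CH2:2]=[S+:3][O-:1].COC(=O)[C:5]#[C:8]C(F)(F)F>>COC(=O)[C:5]1=[C:8](C(F)(F)F)[O:1][S:3][CH2:2]1`: C2-C5 and O1-C8 form, and nothing breaks outright. As drawn, from left to right, this step is a 1,3-dipolar cycloaddition of a sulfine (a thiocarbonyl oxide) to an alkyne.

Left side, two molecules. The sulfine `[CH2:2]=[S+:3][O-:1]` is a three-atom chain: C2 is a methylene end, double-bonded to S3, and S3 carries a formal plus charge and is bonded to O1, which carries a formal minus charge. The alkyne `COC(=O)[C:5]#[C:8]C(F)(F)F` has C5 triple-bonded to C8, with a methyl ester group on C5 and a trifluoromethyl group on C8. Right side, one molecule, `COC(=O)[C:5]1=[C:8](C(F)(F)F)[O:1][S:3][CH2:2]1`: a five-membered ring running C5, C8, O1, S3, C2 and back to C5, with no formal charges anywhere. The new C2-C5 bond joins the methylene carbon to the ester-bearing carbon, and the new O1-C8 bond joins the oxygen to the carbon with the trifluoromethyl group. C2-S3 drops to a single bond. C5-C8 is a double bond on the product side, where the alkyne has a triple bond.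

The geometries come from B3LYP-D3(BJ)/def2-SVP and stay the same at both levels; by reaction energy is meant the difference between the separate, relaxed molecules of the two sides; the energies are electronic, in the gas phase. For this step the calculation gives a reaction energy of -73.0 kcal/mol at B3LYP-D3(BJ)/def2-SVP and of -59.4 kcal/mol at ωB97M-V/def2-TZVP; the shift is +13.6 kcal/mol. Within the class, over 679 counted steps, the median shift is +11.6 kcal/mol and eight of ten fall between +9.0 kcal/mol and +13.7 kcal/mol; this step is among those counted and lies inside that span. As to a further step of the class, add 11.6 kcal/mol to its reaction energy at B3LYP-D3(BJ)/def2-SVP to estimate the one at ωB97M-V/def2-TZVP, with a margin of 2.6 kcal/mol, as far as that span reaches from the median; what the margin covers is the shift's spread among the counted steps, not the error of either level. For this step the rule yields -73.0 kcal/mol plus 11.6 kcal/mol, that is -61.4 kcal/mol; the value computed at ωB97M-V/def2-TZVP is -59.4 kcal/mol; the difference, 2.0 kcal/mol, is inside the margin.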